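Start with what you can read off the structures, group by group, in the reaction as drawn: `CO[B:3](OC)[CH2:9]/[CH:2]=[CH:6]/Cl.FC[CH:1]=[O:7]>>CO[B:3](OC)[O:7][C@@H:1](CF)[C@H:6](Cl)[CH:2]=[CH2:9]`. The step drawn here, read from left to right, is an allylboration of an aldehyde. What sits on the boron? B3 carries two methoxy groups and the methylene carbon C9, and C9 is joined to C2. C2 and C6 share a double bond, drawn trans, and C6 carries a chlorine and a hydrogen. The chlorine therefore stands at the end of the three-carbon chain, away from the boron. And the other molecule? It is a small aldehyde: C1 carries a hydrogen and a fluoromethyl group and shares a double bond with O7.

Which bonds have to change? Two bonds form. C6-C1 joins the chlorine-bearing carbon to the carbonyl carbon, and B3-O7 joins the boron to the carbonyl oxygen. One bond breaks: C9-B3 is lost, so the boron leaves the carbon chain it started on. The remaining changes are changes of order. C2-C9 rises to a double bond. C6-C2 drops to a single bond, and O7-C1 drops to a single bond. What shape do the reacting atoms take on the way? At the saddle point they form a ring of six atoms, a chair.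

What is new in the product? O7 now links B3 to C1, and the boron bears three oxygens. C6, holding the chlorine, is a stereocentre as drawn, as is C1, and a vinyl group of C2 and C9 ends the chain.

Geometries from B3LYP-D3(BJ)/def2-SVP; on them electronic energies in the gas phase, barriers from the complex of the two partners. The two molecules first bind to a complex that lies 10.5 kcal/mol below them at B3LYP-D3(BJ)/def2-SVP; from the separated molecules the saddle point stands at 0.0 kcal/mol: the barriers here count from the complex, where the climb starts. One caution: in a basis of this size each partner borrows the other's basis functions once the two are close, which lowers the complex and the transition state by a few kcal/mol against the separated molecules (basis-set superposition). At B3LYP-D3(BJ)/def2-SVP this step's barrier is 10.5 kcal/mol, at ωB97M-V/def2-TZVP 14.0 kcal/mol: a move by +3.5 kcal/mol. The 112 steps of its class computed alike show +3.5 kcal/mol in the median for that change, eight of ten between +2.6 kcal/mol and +4.8 kcal/mol: this step lies inside that span. A next step of this class computed alike: its barrier at B3LYP-D3(BJ)/def2-SVP plus the class's median, give or take 1.3 kcal/mol, is what to expect at ωB97M-V/def2-TZVP: it held in eight of ten or more of these steps. On this step itself 10.5 kcal/mol with the median added gives 14.0 kcal/mol, 0.0 kcal/mol from the 14.0 kcal/mol at ωB97M-V/def2-TZVP: within that allowance; with nothing added the two barriers lie 3.5 kcal/mol apart; this step is itself among the 112 steps counted.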